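I start with the drawing. Here is the bromo reaction: `Br[c:6]1o[cH:4][cH:9][cH:2]1.Fc1cccc([CH:5]=[O:8])c1>>Fc1cccc([C@H:5]2[C@H:4]3O[C@:6](Br)([CH:2]=[CH:9]3)[O:8]2)c1`. The methoxy member swaps the furan for `CO[c:6]1[cH:2][cH:9][cH:4]o1`, and the aldehyde `[O:8]=[CH:5]c1cccc(F)c1` stays the same. I look at the ring carbons beside the ring oxygen. C6 carries the group, and C4 carries only hydrogen. Two bonds form: C4-C5 and C6-O8. C5 is the carbonyl carbon and O8 is the carbonyl oxygen. So the change sits directly on an atom that gains a bond. C5-O8 drops to a single bond. C9-C2 rises to a double bond. C4-C9 drops to a single bond, and C2-C6 drops to a single bond. In the product C6 bears the group and two oxygens.

What does swapping the group do to the barrier? The forecaster reasoned that positive charge would develop at C6. It reasoned that the methoxy oxygen would donate a lone pair into that centre. It also thought this donation would raise the electron density at C4. The forecaster expected bromine to donate much more weakly, and it reasoned that inductive withdrawal would make the furan a poorer diene. The forecaster expected the methoxy member to have the lower barrier, and it guessed a size for the gap.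

Unless something else is named, an energy here is an electronic energy at ωB97M-V/def2-TZVP on geometries from B3LYP-D3(BJ)/def2-SVP in the gas phase and a barrier is counted from the separated molecules. Each member's transition state is the exo one; the endo paths are not compared here. The blind forecast that the methoxy member would have the lower barrier holds: the barrier in electronic energy above the separated molecules at ωB97M-V/def2-TZVP//B3LYP-D3(BJ)/def2-SVP in the gas phase for the bromo member, 24.7 kcal/mol, is higher than that for the methoxy member, 16.0 kcal/mol. The barrier in electronic energy above the separated molecules at ωB97M-V/def2-TZVP//B3LYP-D3(BJ)/def2-SVP in the gas phase of the bromo member lies 8.7 kcal/mol above that of the methoxy member. The blind forecast of 4.0 kcal/mol for the gap by which the methoxy member would lie below the other, both barriers taken in electronic energy above the separated molecules at ωB97M-V/def2-TZVP//B3LYP-D3(BJ)/def2-SVP in the gas phase, came out 4.7 kcal/mol too small.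

Now I go to the two transition states, one bond at a time. The group stands on C6. The bond to ask about next is C6-O8. Bond orders are Wiberg bond orders in the IAO basis, at B3LYP-D3(BJ)/def2-SVP. I take its length now. C6-O8 at the transition state of the bromo member, 1.96 Å, is shorter than that bond at the transition state of the methoxy member, 2.06 Å. How far has it come in bond order? The share of its change in bond order that C6-O8 has made at the transition state of the methoxy member, 34%, is smaller than that at the transition state of the bromo member, 42%.

I turn to the other forming bond, C4-C5. C4-C5 at the transition state of the methoxy member, 1.84 Å, is shorter than that bond at the transition state of the bromo member, 1.88 Å. And its share of the change? The share of its change in bond order that C4-C5 has made at the transition state of the methoxy member, 66%, and that at the transition state of the bromo member, 63%, are about the same.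

For the methoxy member I can rank the two bonds. C4-C5 is further along than C6-O8 at the transition state of the methoxy member. Where on the path do the two saddle points stand? The transition state is central in both members. And where does the step end? The reaction energy in electronic energy between the separate, relaxed molecules of the two sides at ωB97M-V/def2-TZVP//B3LYP-D3(BJ)/def2-SVP in the gas phase for the bromo member, 1.8 kcal/mol, is higher than that for the methoxy member, -3.9 kcal/mol.

Does the C6-O8 distance go along with the barrier in these two members?

In this pair the lower barrier in electronic energy above the separated molecules at ωB97M-V/def2-TZVP//B3LYP-D3(BJ)/def2-SVP in the gas phase goes with the longer C6-O8 distance at the transition state.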